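In `C/[N+:1]([CH2-:6])=[CH:9]\C#N.COC[CH:2]=[CH2:5]>>COC[C@@H:2]1[CH2:6][N:1](C)[C@H:9](C#N)[CH2:5]1` the bonds to be made are C9-C5 and C6-C2, and no bond breaks outright. C5-C2 drops to a single bond.

As drawn, from left to right, this step is a 1,3-dipolar cycloaddition of an azomethine ylide to an alkene.

What does the ylide bring to the step? The ylide `[CH2-:6]/[N+:1](C)=[CH:9]/C#N` is an open chain of three heavy atoms, C6, N1 and C9. The middle atom, N1, bears the formal positive charge and a methyl group. C6 is a methylene end with the formal negative charge, joined to N1 by a single bond as drawn. C9 is joined to N1 by a double bond and bears one hydrogen and the cyano group.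

What does the alkene bring? The alkene `[CH2:5]=[CH:2]COC` has its double bond between C2 and C5. C5 is a bare methylene end. C2 bears one hydrogen and the methoxymethyl group, whose oxygen stands one carbon away from C2.

Which end meets which? C9, the carbon with the cyano group, bonds to C5, the methylene end of the alkene. C6, the methylene end of the ylide, bonds to C2, the carbon with the methoxymethyl group. Each end of the three-atom chain thus takes one alkene carbon. The transition state of this step has the endo shape.

What is new in the product? In `COC[C@H:2]1[CH2:5][C@@H:9](C#N)[N:1](C)[CH2:6]1` the two new bonds close a five-membered ring of N1, C6, C2, C5 and C9, and no formal charge remains. N1 bears its methyl group and three single bonds. C2 bears the methoxymethyl group and C9 the cyano group, each with one hydrogen and a defined configuration as drawn, while C5 and C6 are ring methylenes.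

Gas phase, electronic energies, barriers from the complex of the two partners; the geometries come from B3LYP-D3(BJ)/def2-SVP. The two molecules first bind to a complex that lies 0.1 kcal/mol below them at B3LYP/def2-SVP; from the separated molecules the saddle point stands at 7.4 kcal/mol: the barriers here count from the complex, where the climb starts. Keep basis-set superposition in mind: with a double-zeta basis, partners that sit close use each other's basis functions, so the complex and the saddle point both come out a few kcal/mol too low relative to the separated molecules.

This step's barrier reads 7.5 kcal/mol at B3LYP/def2-SVP and 5.1 kcal/mol at B3LYP-D3(BJ)/def2-SVP, a move by -2.4 kcal/mol. The class's own record, 308 steps computed alike: a median move of -2.1 kcal/mol, eight of ten from -3.2 kcal/mol to -1.3 kcal/mol: this step lies inside that span. The barrier at B3LYP/def2-SVP with the class's median added came within 1.1 kcal/mol of the barrier at B3LYP-D3(BJ)/def2-SVP in eight of ten or more of these steps: allow for as much on a next step of the class. For this step the sum is 5.4 kcal/mol and the barrier at B3LYP-D3(BJ)/def2-SVP 5.1 kcal/mol: 0.3 kcal/mol apart, within the allowance; with nothing added the two barriers lie 2.4 kcal/mol apart; this step is one of the 308 steps counted.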